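`FC(F)(F)/[CH:2]=[CH:5]/[CH:9]=[CH:8]/CCC[CH:7]=[CH2:1]`

I start with what is drawn. C2 carries the trifluoromethyl group. C8 carries a chain of three methylene carbons, and that chain ends at C7. C7 is doubly bonded to C1, and C1 is a methylene end. C2 is doubly bonded to C5, C5 is singly bonded to C9, and C9 is doubly bonded to C8. I write the whole step down: `FC(F)(F)/[CH:2]=[CH:5]/[CH:9]=[CH:8]/CCC[CH:7]=[CH2:1]>>FC(F)(F)[C@H:2]1[CH2:1][C@@H:7]2CCC[C@H:8]2[CH:9]=[CH:5]1`.

As drawn, from left to right, this step is an intramolecular Diels-Alder reaction.

I take the drawn changes one at a time. C8-C7 forms. C2-C1 forms. C9-C5 rises to a double bond. C8-C9 drops to a single bond. C5-C2 drops to a single bond. C7-C1 drops to a single bond. The product has a six-membered ring fused to a five-membered ring. This path is the trans one.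

Now the forecast. The forecaster reasoned that the trifluoromethyl group would make the diene electron-poor. It expected C1 to reach for C2 first. It also expected the tether to hold C8 near C7, but it judged the pull at C2 to be the stronger effect. The forecaster concluded that C2-C1 would change before C8-C7. It reasoned that no substituent would stabilize a diradical or a zwitterion enough to split the process, so the path should run in one stage. The forecaster argued that the electron-poor diene would help the barrier slightly, while the trans five-membered ring and the lost conjugation would cost a little. It reasoned that a moderately exothermic ring closure would have a central transition state.

I turn to the calculation and fix my terms. Here the level is B3LYP-D3(BJ)/def2-SVP in the gas phase, energies are told in electronic energy and a barrier is measured from the minimum at the reactant end of the path, save where something else is named. Bond orders are Wiberg bond orders in the IAO basis.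

I look at C8-C7 and C2-C1. 24% of the way along the stretch of the path in which the bonds change, the electronic energy at B3LYP-D3(BJ)/def2-SVP in the gas phase lies 14.1 kcal/mol above the minimum at the reactant end of the path; C8-C7 measures 2.47 Å (bond order 0.12), C2-C1 measures 2.52 Å (0.12).

Where does the transition state lie? The transition state is reached at 47% of the stretch of the path in which the bonds change. On the question of position, the blind forecast that the transition state would be central does not hold: early or late is judged here by the bond orders: on average the two forming bonds have come 36% of their way at the transition state (early under 40%, late over 60%), which makes it early; the place on the way, in per cent of the stretch, is a second measure.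

Now I want the height of the climb. The calculation reports a barrier that comes to 23.5 kcal/mol in electronic energy above the minimum at the reactant end of the path at ωB97M-V/def2-TZVP//B3LYP-D3(BJ)/def2-SVP in the gas phase. The path itself has a barrier that comes to 18.8 kcal/mol in electronic energy above the minimum at the reactant end of the path at B3LYP-D3(BJ)/def2-SVP in the gas phase. The blind forecast of 24.0 kcal/mol for the barrier in electronic energy above the minimum at the reactant end of the path at B3LYP-D3(BJ)/def2-SVP in the gas phase came out 5.2 kcal/mol too high.

Which of C2-C1 and C8-C7 moves first? C2-C1 has made half of its change by 55% of the stretch of the path in which the bonds change, and C8-C7 has made half of its change by 56% of that stretch. On the sequence, the blind forecast that C2-C1 would change before C8-C7 along the path does not hold: along the path C2-C1 and C8-C7 change together.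

I settle the stages next. The forecast that the path would run in one stage holds: the path has a single stage.

I go back to C8-C7 and C2-C1 once more. 75% of the way along the stretch of the path in which the bonds change, the electronic energy at B3LYP-D3(BJ)/def2-SVP in the gas phase lies 4.3 kcal/mol above the minimum at the reactant end of the path; C8-C7 measures 1.89 Å (bond order 0.76), C2-C1 measures 1.97 Å (0.77).

From the point at 75% of that stretch the energy has 41.2 kcal/mol yet to fall to the minimum at the product end of the path. The step as a whole has a -36.9 kcal/mol reaction energy in electronic energy between the minima at the two ends of the path at B3LYP-D3(BJ)/def2-SVP in the gas phase.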